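Which groups sit on and next to the reacting atoms of this step, `N#CC1(C#N)C[C:8](=[O+:3][O-:7])C1.N#CCC[NH2:2]>>N#CCC[NH:2][C:8]1([O:3][OH:7])CC(C#N)(C#N)C1`?

As drawn, from left to right, this step is an addition of an N-H bond across a carbonyl oxide.

What does the left-hand molecule bring? The molecule `N#CC1(C#N)C[C:8](=[O+:3][O-:7])C1` is built on a ring of four carbon atoms, one of which carries two cyano groups. The reacting carbon C8 stands across the ring from that carbon, with a methylene group on either side of it. Outside the ring, C8 is double-bonded to O3, which has a positive formal charge, and O3 is singly bonded to O7, which has a negative formal charge.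

What does its partner bring? The molecule `N#CCC[NH2:2]` is an amine whose chain of two methylene groups ends in a cyano group. Its nitrogen N2 carries that chain and two hydrogen atoms, and H2 is the hydrogen that reacts.

Which bonds change on the way to `N#CCC[NH:2][C:8]1([O:3][OH:7])CC(C#N)(C#N)C1`? Two bonds form and one breaks. C8-N2 forms, which joins the two molecules. N2-H2 breaks and O7-H2 forms, as H2 passes from N2 to O7. C8-O3 drops to a single bond.

What stands at the reacting atoms on the product side? C8 has four single bonds: to N2, to O3 and to its two ring methylene carbons. O3, O7 and H2 make up a hydroperoxy group, and neither oxygen has a formal charge. N2 carries C8, the chain and one remaining hydrogen atom.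

Reaction energies are differences between the separate, relaxed molecules of the two sides; electronic energies in the gas phase are used throughout; one set of geometries, optimised at B3LYP-D3(BJ)/def2-SVP, serves both levels.

This step's reaction energy is -55.9 kcal/mol at B3LYP-D3(BJ)/def2-SVP and -47.7 kcal/mol at B3LYP-D3(BJ)/def2-TZVP: a shift of +8.2 kcal/mol.

In this class, with 41 steps counted, the median shift is +8.1 kcal/mol and eight of ten fall between +7.1 kcal/mol and +9.2 kcal/mol; this step, one of those counted, lies inside that span.

With a further step of this class in hand, the class's rule gives that step's reaction energy at B3LYP-D3(BJ)/def2-TZVP as the one at B3LYP-D3(BJ)/def2-SVP plus 8.1 kcal/mol; 1.1 kcal/mol is the margin, that span's farthest reach from its median; what the margin covers is the shift's spread among the counted steps, not the error of either level.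

Applied to this step, the rule turns -55.9 kcal/mol into -47.8 kcal/mol (plus 8.1 kcal/mol); at B3LYP-D3(BJ)/def2-TZVP the calculation gives -47.7 kcal/mol; the difference, 0.1 kcal/mol, is inside the margin; taken over unchanged, the value at B3LYP-D3(BJ)/def2-SVP would lie 8.2 kcal/mol from the one at B3LYP-D3(BJ)/def2-TZVP. B3LYP-D3(BJ)/def2-TZVP puts this step's reaction energy too high: on the same geometries ωB97M-V/def2-TZVP gives -56.2 kcal/mol.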